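`C/[N:1]=[C:9](\C#N)[CH:4]=[C:6](C)[CH3:3]`

The bond N1-H3 has to be made and the bond C3-H3 has to be broken in `C/[N:1]=[C:9](\C#N)[CH:4]=[C:6](C)[CH3:3]>>C[NH:1]/[C:9](C#N)=[CH:4]\[C:6](C)=[CH2:3]`. As drawn, from left to right, this step is a [1,5] sigmatropic shift of hydrogen from a methyl group, cis to the imine carbon and facing the lone pair of nitrogen, to the nitrogen of a 1-azadiene, giving a dienamine. In the reactant, N1 carries a methyl group and a double bond to C9. C9 bears the cyano group and a single bond to C4, which carries one hydrogen and a double bond to C6. C6 holds a methyl group of its own beside C3, the methyl carbon that gives up H3. In the product, N1 bears its methyl group, the former H3 and a single bond to C9. C3-C6 and C4-C9 each rise to a double bond, C6-C4 and C9-N1 each drop to a single bond, and C3 is a methylene end with two hydrogens. Counted from the reactant at its lowest located minimum: electronic energies, gas phase, geometries from B3LYP-D3(BJ)/def2-SVP throughout. +4.4 kcal/mol: by so much this step's barrier moves from B3LYP-D3(BJ)/def2-SVP, 25.0 kcal/mol, to ωB97M-V/def2-TZVP, 29.4 kcal/mol. In its class 193 steps are computed alike, median move +4.1 kcal/mol; between +3.4 kcal/mol and +4.7 kcal/mol fall eight of ten moves: this step lies inside that span. Take what B3LYP-D3(BJ)/def2-SVP gives for the barrier of a next step computed alike, add the class's median, and the result estimates the ωB97M-V/def2-TZVP barrier within an allowance of 0.7 kcal/mol: eight of ten or more of the counted steps lay inside. With nothing added this step's barriers at B3LYP-D3(BJ)/def2-SVP and at ωB97M-V/def2-TZVP lie 4.4 kcal/mol apart; after the median is added the sum, 29.1 kcal/mol, stands 0.3 kcal/mol away, within the allowance. This step is itself among the 193 steps counted.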